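Groups at the reacting atoms first, straight off the drawing of `C[N+:6]([C-:2](c1ccc(Cl)cc1)[CH:9]=[CH2:3])=[CH2:8]>>C[N:6]1[C:2](c2ccc(Cl)cc2)=[CH:9][CH2:3][CH2:8]1`. As drawn, from left to right, this step is a 1,5-electrocyclisation of a C-vinyl azomethine ylide.

C2 carries the formal negative charge and has three neighbours: a para-chlorophenyl ring, N6, and the vinyl group, whose inner carbon is C9 and whose terminal methylene is C3. N6 carries the formal positive charge and also has three neighbours: C2, a methyl group, and the methylene C8, tied to N6 by a double bond. Read along the chain, the reacting atoms run C8, N6, C2, C9, C3, with a methylene at each end. C8 and C3 each bear two hydrogens, C9 bears one, and C2 bears none. The chlorine stands para to the ring carbon bonded to C2. In the reactant, C8 and C3 share no bond.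

Four bonds change between the two sides, and no hydrogen changes place. C8-C3 forms, joining the two methylene ends, and it is the one bond marked as new; nothing breaks outright. C2-C9 rises to a double bond. N6-C8 drops to a single bond. C9-C3 drops to a single bond. The methyl group and the para-chlorophenyl ring take no part in these changes as drawn.

New in the product, `C[N:6]1[CH2:8][CH2:3][CH:9]=[C:2]1c1ccc(Cl)cc1`, is a five-membered ring of N6, C2, C9, C3 and C8, and it is neutral: N6 and C2 have lost their formal charges, and C2 now holds the para-chlorophenyl ring on a ring alkene carbon.

Barriers from the reactant at its lowest located minimum, in electronic energy, in the gas phase, on geometries optimised at B3LYP-D3(BJ)/def2-SVP. 0.0 kcal/mol: by so much this step's barrier moves from B3LYP/def2-SVP, 10.7 kcal/mol, to B3LYP-D3(BJ)/def2-SVP, 10.7 kcal/mol. Eight of ten of the 93 steps of its class computed alike show a move between -1.0 kcal/mol and +0.1 kcal/mol, with a median of -0.5 kcal/mol: this step lies inside that span. Between B3LYP/def2-SVP and B3LYP-D3(BJ)/def2-SVP the class's median move is small, -0.5 kcal/mol: on a next step of this class computed alike it is the allowance that counts: 0.6 kcal/mol around the barrier at B3LYP/def2-SVP with the median added, as in eight of ten or more of these steps. On this step itself 10.7 kcal/mol with the median added gives 10.2 kcal/mol, 0.5 kcal/mol from the 10.7 kcal/mol at B3LYP-D3(BJ)/def2-SVP: within that allowance; with nothing added the two barriers lie 0.0 kcal/mol apart; this step is one of the 93 steps counted.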